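Let us put the step on the board: `CO[C@H:3]1[CH:5]=[C:1](c2ncco2)[C:8]1=O>>CO/[CH:3]=[CH:5]/[C:1](c1ncco1)=[C:8]=O`. The bonds come straight from the drawing. C8-C3 breaks, and that opens the four-membered ring of C1, C5, C3 and C8. C8-C1 rises to a double bond, which gives the ketene unit, with its oxygen on C8. C5-C3 rises to a double bond as well, and C1-C5 drops to a single bond. One bond is lost and three others change their order. The methoxy group stays on C3, and the five-membered ring with its nitrogen and oxygen stays on C1. The step drawn here, read from left to right, is an electrocyclic ring opening of a cyclobutenone to a vinylketene.

We locate the saddle point and the minima on both sides by optimising at B3LYP-D3(BJ)/def2-SVP, in gas phase. Every other level we meet today is a single point on those structures. Now we can write our questions on the board. How high is the barrier at the level that produced the structures? What do the other levels give for this same saddle point? And where does the open chain lie against the ring?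

Barriers are counted from the reactant at its lowest located minimum; unless something else is named they are given in electronic energy, in the gas phase, at B3LYP-D3(BJ)/def2-SVP. For opening the ring, the calculation finds a 20.0 kcal/mol barrier in electronic energy above the reactant at its lowest located minimum at B3LYP-D3(BJ)/def2-SVP in the gas phase. Keeping the structures and leaving out the dispersion term, we have a 20.5 kcal/mol barrier in electronic energy above the reactant at its lowest located minimum at B3LYP/def2-SVP//B3LYP-D3(BJ)/def2-SVP in the gas phase. With a different functional and basis set on those structures, we arrive at a 24.1 kcal/mol barrier in electronic energy above the reactant at its lowest located minimum at ωB97M-V/def2-TZVP//B3LYP-D3(BJ)/def2-SVP in the gas phase.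

Now the two ends of the step, ring against open chain. Going from `CO[C@H]1C=C(c2ncco2)C1=O` to `CO/C=C/C(=C=O)c1ncco1`, the calculation finds a -8.4 kcal/mol reaction energy in electronic energy between the separate, relaxed molecules of the two sides at B3LYP-D3(BJ)/def2-SVP in the gas phase. Leaving out the dispersion term, we have a -7.6 kcal/mol reaction energy in electronic energy between the separate, relaxed molecules of the two sides at B3LYP/def2-SVP//B3LYP-D3(BJ)/def2-SVP in the gas phase. The remaining single point comes to a -4.9 kcal/mol reaction energy in electronic energy between the separate, relaxed molecules of the two sides at ωB97M-V/def2-TZVP//B3LYP-D3(BJ)/def2-SVP in the gas phase.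

Let us now set each level against the one that produced the structures, taking the barrier alone. We begin with the dispersion term: at B3LYP-D3(BJ)/def2-SVP, in electronic energy, the D3(BJ) dispersion term moves the barrier, counted from the reactant at its lowest located minimum, by 0.5 kcal/mol, which counts as about the same. Then we take the remaining level: in electronic energy in the gas phase, the change from B3LYP-D3(BJ)/def2-SVP to ωB97M-V/def2-TZVP//B3LYP-D3(BJ)/def2-SVP raises the barrier, counted from the reactant at its lowest located minimum, by 4.1 kcal/mol.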